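`CC1(C)C[C@H:9]2[CH:8]=[N:4][C@:2]1(C)[N:5]=[N:1]2>>CC1(C)C[CH:9]=[CH:8][N:4]=[C:2]1C.[N:1]#[N:5]`

`CS[C@@]1(C)C[C@H:9]2[CH:8]=[N:4][C@:2]1(C)[N:5]=[N:1]2>>CS[C@@]1(C)C[CH:9]=[CH:8][N:4]=[C:2]1C.[N:1]#[N:5]`

As drawn, from left to right, either reaction is a retro-Diels-Alder loss of dinitrogen from the bridged adduct of an azine and an alkene or allene.

The methyl member and the methylthio member share one reacting core: a bridged bicycle whose bridgeheads, C2 and C9, are joined by three two-atom bridges, and each pair of bridges closes a six-membered ring. One bridge is the nitrogen pair N5 and N1, joined by a double bond. The second is C8 and N4, also joined by a double bond. The third consists of a methylene group on C9 and a quaternary carbon on C2. C2 also bears a methyl group, and C9 a hydrogen. In both reactions two bonds break, C2-N5 and N1-C9, and no bond forms between atoms that were previously unjoined. N5-N1 rises to a triple bond, C2-N4 rises to a double bond, C8-N4 drops to a single bond, and C9-C8 rises to a double bond. The products are dinitrogen and a six-membered ring of N4 and five carbons. The one changed group stands on the quaternary carbon, next to C2, and that carbon keeps all its own bonds. In the methyl member this carbon carries two methyl groups; in the methylthio member a methylthio group, bonded through sulfur, replaces one of them.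

The zero of both barriers is the reactant at its lowest located minimum; all barriers here are electronic energies in the gas phase; at 1.0 kcal/mol or less a gap counts as too close to call; one set of geometries, from B3LYP-D3(BJ)/def2-SVP, serves both levels.

At B3LYP/def2-SVP the calculation gives 6.6 kcal/mol for the methyl member and 5.5 kcal/mol for the methylthio member; the methylthio member's is the lower by 1.1 kcal/mol.

The methyl member's barrier stands at 6.8 kcal/mol and the methylthio member's at 5.7 kcal/mol at B3LYP-D3(BJ)/def2-SVP; the gap is 1.1 kcal/mol, and the lower barrier is the methylthio member's.

From B3LYP/def2-SVP to B3LYP-D3(BJ)/def2-SVP the methyl member's barrier moves by +0.2 kcal/mol and the methylthio member's by +0.2 kcal/mol; the gap, the methylthio member's barrier less the methyl member's, stays at -1.1 kcal/mol: unchanged to the tenth.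

With 416 pairs of 385 reactions of this class counted, the sizes of the moves have these medians: 0.3 kcal/mol for a barrier, 0.1 kcal/mol for a gap; for eight of ten gaps the move is 0.3 kcal/mol or less; where the gap is called at B3LYP/def2-SVP, in 70 pairs, the order holds at B3LYP-D3(BJ)/def2-SVP in 51, turns in none and is too close to call in 19; the class's count takes in this pair too.

With a further pair of the class in view, take the gap at B3LYP/def2-SVP as the estimate of the gap at B3LYP-D3(BJ)/def2-SVP, usually to within 0.3 kcal/mol; the barriers themselves move at least twice as far: 0.3 kcal/mol in the median against 0.1 kcal/mol; how true either level is lies outside these numbers.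

With 0.0 kcal/mol, the move of this pair's gap lies within the allowance of 0.3 kcal/mol; the order of the two holds, with the methylthio member the lower at B3LYP/def2-SVP as at B3LYP-D3(BJ)/def2-SVP.

How often such an estimate holds was counted on some computed cases of the class; for further cases it may hold less often.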